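`COC(=O)[N-:2][N+:8](C)=[CH2:6].Cl[C:9]#[CH:3]>>COC(=O)[N:2]1[N:8](C)[CH2:6][C:9](Cl)=[CH:3]1`

`C[N+:8](=[CH2:6])[N-:2]C(=O)C(F)(F)F.Cl[C:9]#[CH:3]>>C[N:8]1[CH2:6][C:9](Cl)=[CH:3][N:2]1C(=O)C(F)(F)F`

One class holds both reactions shown: taken from left to right as drawn, either one is a 1,3-dipolar cycloaddition of an azomethine imine to an alkyne.

The methoxy member and the trifluoromethyl member have the same alkyne and the same three-atom core in the azomethine imine. The alkyne carries chlorine on C9 and hydrogen on C3. The core runs from the methylene carbon C6 through N8, which bears a methyl group and a positive formal charge, to N2, which bears a negative formal charge and a carbonyl group. In each reaction the left-hand side holds these two separate molecules. The right-hand side holds one molecule with a five-membered ring. Around that ring the atoms run N2, N8, C6, C9, C3 and back to N2. The right-hand side has two bonds that are absent on the left: C6-C9 forms and N2-C3 forms. No bond between the labelled atoms is gone altogether: C6-N8 drops to a single bond and C9-C3 drops to a double bond. The formal charges on N2 and N8 are absent on the right-hand side. The carbonyl carbon on N2 carries the methoxy group in the methoxy member and the trifluoromethyl group in the trifluoromethyl member. On both sides of each reaction, this changed group sits on no atom whose bonds change and next to none, with the carbonyl carbon between it and N2.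

Only the kind of energy changes; level and medium stay B3LYP-D3(BJ)/def2-SVP and the gas phase; neither kind of energy has structures of its own: structures and harmonic frequencies are those of B3LYP-D3(BJ)/def2-SVP; two reaction energies within 1.0 kcal/mol of each other are too close to call; otherwise the more negative one is named as the lower; both reaction energies are defined alike: the difference between the separate, relaxed molecules of the two sides, with the left-hand side subtracted; the conditions behind a free energy are an ideal gas at 1 atm for each molecule, and 298.15 K; a product that is one molecule has less free motion than the two reactants had, and only the free energy counts that loss of entropy.

In electronic energy, -69.3 kcal/mol is computed as the reaction energy of the methoxy member, -66.2 kcal/mol as that of the trifluoromethyl member; the difference comes to 3.1 kcal/mol, and the lower value belongs to the methoxy member.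

In free energy the methoxy member shows a reaction energy of -53.9 kcal/mol, the trifluoromethyl member one of -49.1 kcal/mol; the two differ by 4.8 kcal/mol, with the methoxy member the lower.

The difference, the trifluoromethyl member's reaction energy less the methoxy member's, is what a formal exchange would cost or give: the trifluoromethyl member's reaction forwards together with the methoxy member's backwards.

From electronic energy to free energy, +15.4 kcal/mol is the shift of the methoxy member's reaction energy and +17.1 kcal/mol that of the trifluoromethyl member's; that takes the difference from +3.1 kcal/mol to +4.8 kcal/mol: a change of 1.7 kcal/mol.

For 79 pairs from 92 reactions of the class, a reaction energy shifts by 17.6 kcal/mol in the median, a difference by 0.7 kcal/mol (sizes only); eight in ten differences change by 1.1 kcal/mol at most; 55 pairs can be ranked in electronic energy, and in free energy the ranking is unchanged in 54, reversed in none and lost, as too close, in 1; this pair was itself counted.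

For one more pair from the class, the difference in electronic energy serves as the estimate in free energy, to within 1.1 kcal/mol eight times out of ten; the ranking is kept in 54 of 55 ranked pairs; single reaction energies are shifted at least twice as much, 17.6 kcal/mol against 0.7 kcal/mol in the median; what is measured is the change of the kind of energy, not the error of the harmonic treatment.

Carried over unchanged, this pair's difference would be off by 1.7 kcal/mol, outside the 1.1 kcal/mol allowed; the ranking is the same both times: the methoxy member lies lower in electronic energy and in free energy.

How often such an estimate holds was counted on some computed cases of the class; for further cases it may hold less often.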